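`C[C@H:5]1[CH:1]=[C:9](C=O)[CH2:7][C:4]1=[O:8]`

What happens to the loss of carbon monoxide from this ring when the formyl group on C9 is replaced by a 2-fluorophenyl group?

Let us start with the drawings, `C[C@H:5]1[CH:1]=[C:9](C=O)[CH2:7][C:4]1=[O:8]` for the formyl member and `C[C@@H:5]1[CH:1]=[C:9](c2ccccc2F)[CH2:7][C:4]1=[O:8]` for the 2-fluorophenyl member. Each is a five-membered ring. C4 carries the carbonyl oxygen O8, C5 carries a methyl group, C7 is a methylene, and C1 is doubly bonded to C9, which carries the group that varies. Two bonds break, C5-C4 and C7-C4, and carbon monoxide leaves. C9 itself loses no bond. It stands next to C7, one of the two atoms that lose their bond to C4. C1-C9 drops to a single bond, C9-C7 and C5-C1 each rise to a double bond, and C4-O8 rises to a triple bond.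

What might one guess from this alone? The forecaster reasoned that the conjugation of the forming diene would be concentrated at C9, and that the group best able to conjugate with it would bring the barrier down. It expected the flat formyl group to stay in conjugation as the diene took shape. The forecaster thought that the ortho fluorine would push the ring out of the plane of the alkene and weaken the overlap. The forecaster argued that the formyl group would also stabilise the reactant, and that this would eat into its gain. The forecaster concluded that the formyl member would have the lower barrier, and it guessed a size for the gap.

Barriers are counted from the reactant at its lowest located minimum; unless something else is named they are given in electronic energy, in the gas phase, at ωB97M-V/def2-TZVP//B3LYP-D3(BJ)/def2-SVP. The blind forecast that the formyl member would have the lower barrier holds: the barrier in electronic energy above the reactant at its lowest located minimum at ωB97M-V/def2-TZVP//B3LYP-D3(BJ)/def2-SVP in the gas phase for the 2-fluorophenyl member, 55.6 kcal/mol, is higher than that for the formyl member, 52.9 kcal/mol. As for the size of the gap, the blind forecast of 1.5 kcal/mol for the gap by which the formyl member would lie below the other, both barriers taken in electronic energy above the reactant at its lowest located minimum at ωB97M-V/def2-TZVP//B3LYP-D3(BJ)/def2-SVP in the gas phase, came out 1.2 kcal/mol too small, which counts as a hit. In the calculation, the barrier in electronic energy above the reactant at its lowest located minimum at ωB97M-V/def2-TZVP//B3LYP-D3(BJ)/def2-SVP in the gas phase of the 2-fluorophenyl member lies 2.7 kcal/mol above that of the formyl member.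

Now let us look inside each transition state, one bond at a time. Bond orders are Wiberg bond orders in the IAO basis, at B3LYP-D3(BJ)/def2-SVP. Begin with C7-C4, whose carbon C7 is bonded to C9: the share of its change in bond order that C7-C4 has made at the transition state of the 2-fluorophenyl member, 53%, is larger than that at the transition state of the formyl member, 47%. Then comes the other breaking bond: the share of its change in bond order that C5-C4 has made at the transition state of the formyl member, 71%, is larger than that at the transition state of the 2-fluorophenyl member, 63%. Looking at the formyl member on its own, C5-C4 is further along than C7-C4 at the transition state of the formyl member.

How far has the whole change come? The mean share of their change in bond order that the two breaking bonds have made at the transition state of the formyl member, 59%, and that at the transition state of the 2-fluorophenyl member, 58%, are about the same, and the transition state is central in both members.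

How evenly do the two bonds change? The synchronicity at the transition state of the formyl member, 0.79, is smaller than that at the transition state of the 2-fluorophenyl member, 0.91.

Where does the step end? The reaction energy in electronic energy between the separate, relaxed molecules of the two sides at ωB97M-V/def2-TZVP//B3LYP-D3(BJ)/def2-SVP in the gas phase for the formyl member, 24.5 kcal/mol, and that for the 2-fluorophenyl member, 24.9 kcal/mol, are about the same.

Finally, the barrier in electronic energy above the reactant at its lowest located minimum at B3LYP-D3(BJ)/def2-SVP in the gas phase for the formyl member, 49.6 kcal/mol, is lower than that for the 2-fluorophenyl member, 53.9 kcal/mol.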